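A: The forecaster could see the drawn structures and the list of bonds that change, and it could see no number from the calculation.

B: What is drawn?

A: The reactant `CC(C)C[C:8]1=[CH:7][CH2:5]O[CH2:4]1` is a five-membered ring with one oxygen. C7 and C8 share the double bond, and an isobutyl group stands on C8. C5 carries H5 and C4 carries H4, and both of these carbons are bonded to the oxygen. The products are `CC(C)Cc1ccoc1` and `[H][H]`.

B: And the bonds that must go?

A: H5-C5 and C4-H4 break, and H5-H4 forms.

A: As drawn, from left to right, this step is a loss of dihydrogen from a five-membered ring (a 1,4-elimination across the ring).

B: What cost did the forecaster attach to that?

A: The forecaster reasoned that breaking two carbon-hydrogen bonds at once should be costly. The forecaster thought that forming H5-H4 would offset this only partly, and that the gain from the new ring would still be incomplete at the saddle point. It thought the oxygen should weaken the neighbouring carbon-hydrogen bonds somewhat. The forecaster judged that the ring geometry would hold the two hydrogens apart and would add to the cost. It expected the isobutyl group to change the barrier only marginally.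

B: And the shape of the saddle point?

A: The forecaster pictured both carbon-hydrogen bonds as stretched roughly midway toward separation. It expected H5-H4 to be fairly short already, with the two hydrogens approaching each other across the ring. The forecaster concluded that the transition state should be central, given bond breaking and bond forming near their midpoint in an endothermic step.

B: Then the height comes next.

A: For the height, unless something else is named, an energy here is an electronic energy at ωB97M-V/def2-TZVP on geometries from B3LYP-D3(BJ)/def2-SVP in the gas phase, and a barrier is counted from the reactant at its lowest located minimum. On the geometries optimised at B3LYP-D3(BJ)/def2-SVP, the saddle point's and those of the minima on both sides, the barrier in electronic energy above the reactant at its lowest located minimum in the gas phase comes to 50.9 kcal/mol at B3LYP-D3(BJ)/def2-SVP, 55.4 kcal/mol at M06-2X/6-311+G(d,p), 55.8 kcal/mol at M06-2X/6-31G(d), 55.5 kcal/mol at ωB97X-D/6-311+G(d,p) and 53.9 kcal/mol at ωB97M-V/def2-TZVP. The blind forecast of 52.0 kcal/mol for the barrier in electronic energy above the reactant at its lowest located minimum at ωB97M-V/def2-TZVP//B3LYP-D3(BJ)/def2-SVP in the gas phase came out 1.9 kcal/mol too low, which counts as a hit.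

B: And the step as a whole?

A: It comes with a reaction energy of 14.8 kcal/mol in electronic energy between the separate, relaxed molecules of the two sides at ωB97M-V/def2-TZVP//B3LYP-D3(BJ)/def2-SVP in the gas phase.

B: Now the geometry. How close are the two hydrogens at the saddle point?

A: The calculation sets H5-H4 at 0.76 Å at the product end of the path beside H5-H4 at 1.06 Å at the transition state. The forecast of 1.05 Å for H5-H4 came out 0.01 Å too short, which counts as a hit.

B: What about the departing hydrogens?

A: The bond to C5 runs from H5-C5 at 1.11 Å at the reactant end of the path to H5-C5 at 1.51 Å at the transition state. On that distance, the forecast of 1.45 Å for H5-C5 came out 0.06 Å too short, which counts as a hit.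

B: And its partner across the oxygen?

A: H5-C5 at the transition state, 1.51 Å, and C4-H4, 1.51 Å, are about the same.

B: How do the bonds look in terms of electrons?

A: Here by bond order is meant the Wiberg bond order in the IAO basis, by charge the IAO charge, at B3LYP-D3(BJ)/def2-SVP. The saddle point carries an H5-H4 bond order of 0.42 at the transition state, an H5-C5 bond order of 0.46 and a C4-H4 bond order of 0.46. Inside the ring it has a C5-C7 bond order of 1.24, a C8-C4 bond order of 1.22 and a C7-C8 bond order of 1.59.

B: Do the hydrogens carry charge on the way?

A: For H5, the calculation sets a charge of 0.12 e on H5 at the reactant end of the path beside a charge of -0.01 e on H5 at the transition state. For H4, the pair is a charge of 0.12 e on H4 at the reactant end of the path and a charge of 0.00 e on H4 at the transition state.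

B: How far has each bond come?

A: H5-H4 has made 42% of its change in bond order. H5-C5 has made 50% of its change in bond order, and C4-H4 has made 50% of its change in bond order.

B: Where does that leave the saddle point on the path?

A: The path runs in one stage, and along the path H5-C5 and C4-H4 change together. The optimised structure has a synchronicity of 0.94 at the transition state. On average the three forming and breaking bonds stand at 48% of their change in bond order at the transition state. The blind forecast that the transition state would be central holds: the transition state is central.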